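`C/[CH:5]=[N+:7](/C)[O-:9].CO/[CH:1]=[CH:8]/C>>CO[C@H:1]1[O:9][N:7](C)[C@H:5](C)[C@@H:8]1C`

`C/[CH:5]=[N+:7](/C)[O-:9].C/[CH:8]=[CH:1]/C>>C[C@H:5]1[N:7](C)[O:9][C@H:1](C)[C@H:8]1C`

Read from left to right, both reactions drawn here are of one class: each is a 1,3-dipolar cycloaddition of a nitrone to an alkene.

What stays the same in the methoxy member and the methyl member is the nitrone: C5 carries a hydrogen and a methyl group and is double-bonded to N7, which carries a methyl group of its own and O9. N7 bears the formal positive charge and O9 the formal negative charge. The partner in each case is an open-chain alkene with its double bond between C1 and C8, and C8 carries a hydrogen and a methyl group in both members. In both reactions two bonds form, C5-C8 and O9-C1, while C5-N7 and C8-C1 each drop to a single bond; no bond is drawn as breaking. The one group that is changed sits on C1, an atom that receives a new bond: a methoxy group, attached through its oxygen, in the methoxy member, and a methyl group in the methyl member. Each product is a neutral saturated ring of five atoms, running O9, N7, C5, C8, C1, with a methyl group on each of N7, C5 and C8 and the varied group on C1. C1, C5 and C8 are drawn as stereocentres in both products.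

Both members' barriers are counted from the separated molecules; one set of geometries, from B3LYP-D3(BJ)/def2-SVP, serves both levels; the kind of energy and the medium stay the same throughout: electronic energy, in the gas phase; gaps of 1.0 kcal/mol or less are left uncalled. Where a member can go endo or exo, its exo transition state is the one taken; the endo paths are not compared here. Endo and exo go by the alkene's methyl group here, and not by the group that is varied.

For the methoxy member the barrier at B3LYP-D3(BJ)/def2-SVP is 10.9 kcal/mol, for the methyl member it is 14.3 kcal/mol; the methoxy member's is the lower by 3.4 kcal/mol.

At ωB97M-V/def2-TZVP one finds a barrier of 17.6 kcal/mol for the methoxy member and of 20.4 kcal/mol for the methyl member, a gap of 2.8 kcal/mol with the methoxy member as the lower.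

Between B3LYP-D3(BJ)/def2-SVP and ωB97M-V/def2-TZVP the two barriers move by +6.7 kcal/mol (the methoxy member) and +6.1 kcal/mol (the methyl member); the methyl member's barrier less the methoxy member's makes a gap of +3.4 kcal/mol before the change and of +2.8 kcal/mol after, a move of 0.6 kcal/mol.

For the 340 pairs counted in this class, which 432 reactions make up, a gap moves by 0.6 kcal/mol in the median where a barrier moves by 5.3 kcal/mol (sizes alone), and by 1.0 kcal/mol or less in eight pairs of ten; of the 249 pairs with a called gap at B3LYP-D3(BJ)/def2-SVP the order is the same at ωB97M-V/def2-TZVP for 214, the other way round for 1 and too close to call for 34; this pair is among those counted.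

If a further pair of this class is in question, the gap at B3LYP-D3(BJ)/def2-SVP stands for the gap at ωB97M-V/def2-TZVP, give or take 1.0 kcal/mol in eight cases of ten; a single barrier is another matter: its median move, 5.3 kcal/mol, is at least twice the gap's, 0.6 kcal/mol; how true either level is lies outside these numbers.

This pair's gap moves by 0.6 kcal/mol, within the allowance of 1.0 kcal/mol; the order of the two holds, with the methoxy member the lower at B3LYP-D3(BJ)/def2-SVP as at ωB97M-V/def2-TZVP.

How often such an estimate holds was counted on some computed cases of the class; for further cases it may hold less often.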